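The drawing `C1CC1[N+:7](=[CH2:2])[O-:6].C/[N:3]=[CH:5]/CC(F)(F)F>>C[N:3]1[O:6][N:7](C2CC2)[CH2:2][C@@H:5]1CC(F)(F)F` puts a cyclopropyl group on N7, a methyl group on N3 and, on C5, a hydrogen and a methylene group that carries the trifluoromethyl group. The step drawn here, read from left to right, is a 1,3-dipolar cycloaddition of a nitrone to an imine. This way round is one of two ways in which these two partners could add; calculation alone does not settle which way such partners take in an experiment. The nitrone `[CH2:2]=[N+:7]([O-:6])C1CC1` has a positive formal charge on N7 and a negative formal charge on O6, which is singly bonded to N7. N7 is doubly bonded to C2, a methylene end with two hydrogens. The imine `C/[N:3]=[CH:5]/CC(F)(F)F` has its double bond between N3 and C5. The product `C[N:3]1[O:6][N:7](C2CC2)[CH2:2][C@@H:5]1CC(F)(F)F` is one uncharged molecule with a saturated five-membered ring, whose atoms run N3, O6, N7, C2, C5, with the oxygen between the two nitrogens. Two bonds are new on the product side: C2-C5 forms between the methylene end and the imine carbon, and O6-N3 forms between the nitrone oxygen and the imine nitrogen. Neither partner loses a bond outright in the drawing. C2-N7 drops to a single bond, and C5-N3 drops to a single bond. In the product, C5 is a stereocentre, drawn as one configuration. The comparison is of electronic energies in the gas phase; each reaction energy is taken between the separate, relaxed molecules of the two sides; the geometries come from B3LYP-D3(BJ)/def2-SVP and stay the same at both levels. This step's reaction energy is 1.2 kcal/mol at B3LYP-D3(BJ)/def2-SVP and 7.8 kcal/mol at B3LYP-D3(BJ)/def2-TZVP: the reaction energy shifts by +6.6 kcal/mol. In this class, with 73 steps counted, the same change of level shifts the reaction energy by +7.7 kcal/mol in the median, by +6.9 kcal/mol to +9.6 kcal/mol in eight of ten; this step, not one of those counted, lies under that span. As to a further step of the class, add 7.7 kcal/mol to its reaction energy at B3LYP-D3(BJ)/def2-SVP to estimate the one at B3LYP-D3(BJ)/def2-TZVP, with a margin of 1.9 kcal/mol, that span's farthest reach from its median; that margin is on the change of level alone. Applied to this step, the rule turns 1.2 kcal/mol into 8.9 kcal/mol (plus 7.7 kcal/mol); the value computed at B3LYP-D3(BJ)/def2-TZVP is 7.8 kcal/mol, 1.1 kcal/mol away, inside the margin; without the median shift the two values lie 6.6 kcal/mol apart; a step beyond the span's end nearer the median can still lie inside the margin, which is the span's longer side. On the same geometries the more reliable ωB97M-V/def2-TZVP gives this step a reaction energy of -2.2 kcal/mol. Whether the step is uphill or downhill therefore depends on the level.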